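`Clc1ccccc1[C:4]#[N+:1][CH-:7][C:6]1=[C:2]([CH3:3])CCC1>>Clc1ccccc1/[CH:4]=[N:1]/[CH:7]=[C:6]1/CCC[C:2]1=[CH2:3]`

`Clc1ccc([C:4]#[N+:1][CH-:7][C:6]2=[C:2]([CH3:3])CCC2)cc1>>Clc1ccc(/[CH:4]=[N:1]/[CH:7]=[C:6]2/CCC[C:2]2=[CH2:3])cc1`

Each of the two reactions drawn here, read from left to right, is a [1,6] shift of hydrogen from a methyl group, cis to the dipole on the far carbon of the vinyl group, to the nitrile carbon of a C-vinyl nitrile ylide, giving a 2-azatriene.

The 2-chlorophenyl member and the 4-chlorophenyl member have the same chain of reacting atoms. In each reactant an aryl group stands on C4, and C4 is triple-bonded to N1. N1 carries a formal positive charge and is joined to C7, a carbon with one hydrogen and a formal negative charge. C7 is bonded to C6. C6 and C2 are the two doubly bonded carbons of a five-membered ring whose other three atoms are methylene groups, and C2 carries the methyl carbon C3, which holds H3.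

In both reactions H3-C4 forms and H3-C3 breaks. C3-C2 rises to a double bond, C6-C7 rises to a double bond, C4-N1 drops to a double bond, and C2-C6 drops to a single bond.

The one change between the members is the place of the chlorine on the phenyl ring. That ring stands on C4, an atom that gains a bond in the reaction. In the 2-chlorophenyl member the chlorine sits on the ring carbon adjacent to the one bonded to C4; in the 4-chlorophenyl member it sits on the ring carbon opposite that one.

Each product is neutral. C4 now bears the former H3 and the aryl group, C7 is doubly bonded to the ring atom C6, and C3 is a terminal methylene on C2.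

No structure is optimised anew for either level: the geometries are those of B3LYP-D3(BJ)/def2-SVP; at 1.0 kcal/mol or less a gap counts as too close to call; the two barriers have the same kind of zero: the reactant at its lowest located minimum; the kind of energy and the medium stay the same throughout: electronic energy, in the gas phase.

At B3LYP-D3(BJ)/def2-SVP the barrier is 14.4 kcal/mol for the 2-chlorophenyl member and 14.6 kcal/mol for the 4-chlorophenyl member: 0.2 kcal/mol apart, and so too close to call.

At ωB97M-V/def2-TZVP the calculation gives 16.8 kcal/mol for the 2-chlorophenyl member and 18.0 kcal/mol for the 4-chlorophenyl member, a gap of 1.2 kcal/mol with the 2-chlorophenyl member as the lower.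

The 2-chlorophenyl member's barrier moves by +2.4 kcal/mol from B3LYP-D3(BJ)/def2-SVP to ωB97M-V/def2-TZVP, the 4-chlorophenyl member's by +3.4 kcal/mol; the gap between the two, counted as the 4-chlorophenyl member's barrier less the 2-chlorophenyl member's, changes from +0.2 kcal/mol to +1.2 kcal/mol, by 1.0 kcal/mol.

Across 123 counted pairs of 113 reactions in this class, a gap moves by 0.4 kcal/mol in the median where a barrier moves by 2.9 kcal/mol (sizes alone), and by 0.7 kcal/mol or less in eight pairs of ten; 40 of the pairs have a gap that is called at B3LYP-D3(BJ)/def2-SVP: at ωB97M-V/def2-TZVP the order is kept in 31 of these, turned round in none and too close to call in 9; this pair is among those counted.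

Where a further pair of the class comes in, the gap at B3LYP-D3(BJ)/def2-SVP carries over to ωB97M-V/def2-TZVP as it is, within 0.7 kcal/mol in eight cases of ten; a barrier by itself moves by 2.9 kcal/mol in the median, at least twice as far as a gap (0.4 kcal/mol); how true either level is lies outside these numbers.

The gap of this pair moves by 1.0 kcal/mol, which lies beyond the 0.7 kcal/mol that covers eight cases of ten; the order of the two is too close to call at B3LYP-D3(BJ)/def2-SVP and called at ωB97M-V/def2-TZVP, with the 2-chlorophenyl member the lower.

How often such an estimate holds was counted on some computed cases of the class; for further cases it may hold less often.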